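How high is the barrier for losing carbon monoxide from this ring, and which of the quoted numbers counts as the barrier?

Begin with the drawing: `CC(=O)c1ccc([C:9]2=[C:8](C)[CH2:2][C:6](=[O:4])[CH2:5]2)cc1>>CC(=O)c1ccc([C:9]([C:8](C)=[CH2:2])=[CH2:5])cc1.[C-:6]#[O+:4]`. In the five-membered ring, the ketone carbon C6 carries O4 and is flanked by the two methylene carbons C2 and C5. C2 is joined to C8, which bears a methyl group. C5 is joined to C9, which bears a benzene ring with an acetyl group. C8 and C9 share the ring double bond. On the right, C2-C6 and C5-C6 break, C2-C8 and C9-C5 rise to double bonds, C8-C9 drops to a single bond, and C6 leaves with O4 as carbon monoxide.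

As drawn, from left to right, this step is a cheletropic loss of carbon monoxide from a cyclic ketone to a diene.

The forecaster reasoned that the barrier would come from stretching two carbon-carbon single bonds at once, with the new pi bonds still unfinished. The forecaster judged that the methyl and aryl groups should change little, since they should not act directly on the breaking bonds. For the whole step, the forecaster reasoned that the loss of two carbon-carbon sigma bonds would be only partly repaid by the stronger carbon-oxygen bond and the net new pi bond with its diene conjugation. It expected the step to be clearly uphill in electronic energy.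

Now the calculation. The level is ωB97M-V/def2-TZVP//B3LYP-D3(BJ)/def2-SVP in the gas phase and the energies are given in electronic energy, unless something else is named; a barrier is counted from the reactant at its lowest located minimum. The saddle point stands at a barrier in electronic energy above the reactant at its lowest located minimum at ωB97M-V/def2-TZVP//B3LYP-D3(BJ)/def2-SVP in the gas phase that comes to 57.7 kcal/mol. The blind forecast of 48.0 kcal/mol for the barrier in electronic energy above the reactant at its lowest located minimum at ωB97M-V/def2-TZVP//B3LYP-D3(BJ)/def2-SVP in the gas phase lies 9.7 kcal/mol under the calculated value.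

That is one kind of energy among several. Zero-point energy comes first, and with it the calculation has a barrier in electronic energy with zero-point energy above the reactant at its lowest located minimum at ωB97M-V/def2-TZVP//B3LYP-D3(BJ)/def2-SVP in the gas phase that comes to 55.3 kcal/mol. The enthalpy of activation is the heat taken up at constant pressure in going from the reactant to the saddle point. For this quantity the calculation has a barrier in enthalpy above the reactant at its lowest located minimum at ωB97M-V/def2-TZVP//B3LYP-D3(BJ)/def2-SVP in the gas phase that comes to 55.6 kcal/mol. Free energy comes next, with a barrier in free energy (harmonic, 1 atm) above the reactant at its lowest located minimum at ωB97M-V/def2-TZVP//B3LYP-D3(BJ)/def2-SVP in the gas phase that comes to 54.8 kcal/mol. The low modes then get their own treatment, for a barrier in free energy (low modes after Grimme, 1 atm) above the reactant at its lowest located minimum at ωB97M-V/def2-TZVP//B3LYP-D3(BJ)/def2-SVP in the gas phase that comes to 54.9 kcal/mol. The standard state comes last, with a barrier in free energy (low modes after Grimme, 1 M) above the reactant at its lowest located minimum at ωB97M-V/def2-TZVP//B3LYP-D3(BJ)/def2-SVP in the gas phase that comes to 54.9 kcal/mol.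

Now keep the geometries and exchange the method. With the saddle point and the minima on both sides kept as optimised at B3LYP-D3(BJ)/def2-SVP, the barrier in electronic energy above the reactant at its lowest located minimum in the gas phase comes to 56.1 kcal/mol at B3LYP-D3(BJ)/def2-SVP, 54.2 kcal/mol at B3LYP-D3(BJ)/6-31G(d), 57.1 kcal/mol at M06-2X/6-31G(d), 59.6 kcal/mol at PBE0-D3(BJ)/def2-TZVP and 57.7 kcal/mol at ωB97M-V/def2-TZVP. Each of the others can be set against the geometry's own level. For the first, going from B3LYP-D3(BJ)/def2-SVP to B3LYP-D3(BJ)/6-31G(d)//B3LYP-D3(BJ)/def2-SVP, in electronic energy in the gas phase, lowers the barrier, counted from the reactant at its lowest located minimum, by 1.8 kcal/mol. For the second, going from B3LYP-D3(BJ)/def2-SVP to M06-2X/6-31G(d)//B3LYP-D3(BJ)/def2-SVP, in electronic energy in the gas phase, raises the barrier, counted from the reactant at its lowest located minimum, by 1.1 kcal/mol. For the third, going from B3LYP-D3(BJ)/def2-SVP to PBE0-D3(BJ)/def2-TZVP//B3LYP-D3(BJ)/def2-SVP, in electronic energy in the gas phase, raises the barrier, counted from the reactant at its lowest located minimum, by 3.5 kcal/mol.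

Where does the step lead? The path closes with a 25.4 kcal/mol reaction energy in electronic energy between the minima at the two ends of the path at ωB97M-V/def2-TZVP//B3LYP-D3(BJ)/def2-SVP in the gas phase. The geometry's own level has a 30.5 kcal/mol reaction energy in electronic energy between the minima at the two ends of the path at B3LYP-D3(BJ)/def2-SVP in the gas phase. The separated products come to a 26.7 kcal/mol reaction energy in electronic energy between the separate, relaxed molecules of the two sides at ωB97M-V/def2-TZVP//B3LYP-D3(BJ)/def2-SVP in the gas phase. The blind forecast of 19.0 kcal/mol for the reaction energy in electronic energy between the separate, relaxed molecules of the two sides at ωB97M-V/def2-TZVP//B3LYP-D3(BJ)/def2-SVP in the gas phase lies 7.7 kcal/mol under the calculated value.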